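Notes to self on the nitrile oxide addition. What the forecaster could see: the two drawn reactants, the drawn product, which bonds change, and the level and medium asked about. What it had no access to: any computed energy, length, bond order or charge. For names, partner A is `[CH:9]#[N+:4][O-:5]`, which bears N4, O5 and C9, and partner B is `COC(=O)[C:8]1=[CH:3]CCCC1=O`, which bears C3 and C8. The whole reaction, with labels, is `[CH:9]#[N+:4][O-:5].COC(=O)[C:8]1=[CH:3]CCCC1=O>>COC(=O)[C@@:8]12C(=O)CCC[C@@H:3]1[O:5][N:4]=[CH:9]2`.

From the drawings alone: C9-C8 forms and O5-C3 forms, and these close a new ring of five atoms onto the six-membered carbocycle of partner B. C8 carries the ester group and sits next to the ring ketone; in the product it has four carbon neighbours. C3 keeps its one hydrogen.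

Now the forecast, retold briefly. The forecaster reasoned that both new bonds would be made in a single transition state. It thought that C3 should take up electron density most readily, and it mistook the carbon end of the dipole for the more nucleophilic end, which in a nitrile oxide is the oxygen. On that mistaken premise, the forecaster judged that the pairing asked about, oxygen to C3 and carbon to C8, would run against the electronic preference. It expected bond making at C8 to be sluggish, since C8 is flanked by the ketone and the ester and becomes quaternary. C9-C8 was therefore expected to be the longer of the two new bonds at the transition state, with O5-C3 expected to be somewhat further on. The forecaster argued that the difference should stay moderate because neither end would be a strong donor or acceptor. On the barrier, the forecaster reasoned that the supposedly reversed pairing and the quaternary centre should push it above that of a simple addition to a plain alkene, and that bringing two molecules together should add to the free energy. As to the look of the transition state, it expected a central one, with both new bonds stretched beyond their final lengths but engaged.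

On to the calculation, geometry before energy. The reacting atoms at the saddle point form a ring of five atoms, with a carbonyl group of partner B turned s-cis to the reacting double bond beside it, and the optimised structure has a single imaginary frequency of 431i cm-1. The carbon-carbon contact comes out as C9-C8 at 2.22 Å at the transition state. The forecast of 2.25 Å for C9-C8 is 0.03 Å longer than the calculated value and counts as a hit. For reference, the path ends with C9-C8 at 1.52 Å at the product end of the path. The oxygen end of partner A shows O5-C3 at 2.22 Å at the transition state. On that distance, the forecast of 2.12 Å for O5-C3 is 0.10 Å shorter than the calculated value and counts as a hit. This bond finishes as O5-C3 at 1.46 Å at the product end of the path.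

A convention I need before going on: by bond order is meant the Wiberg bond order in the IAO basis, by charge the IAO charge, at B3LYP-D3(BJ)/def2-SVP. In the computed structure the bond order of C9-C8 at the transition state, 0.27, and that of O5-C3, 0.27, are about the same. The bonds being spent are C9-N4 with a bond order of 2.18 at the transition state, C8-C3 with a bond order of 1.47 and N4-O5 with a bond order of 1.39. Measured as progress, C9-C8 has made 28% of its change in bond order, and O5-C3 has made 29% of its change in bond order. The imaginary mode is split differently: C9-C8 makes up 67% of the stretching of the two forming bonds in the imaginary mode. Worth noting for the orbitals that the gap from the HOMO of partner A to the LUMO of partner B at B3LYP-D3(BJ)/def2-SVP, 5.6 eV, is smaller than the gap from the HOMO of partner B to the LUMO of partner A at B3LYP-D3(BJ)/def2-SVP, 7.0 eV. Charge between the fragments: the saddle point carries a net charge of 0.00 e on partner A at the transition state. Where the saddle point sits on the way from reactants to product: the blind forecast that the transition state would be central does not hold: the transition state is early.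

Energies now, and the convention for them: energies are given in free energy (harmonic, 1 M) at ωB97M-V/def2-TZVP//B3LYP-D3(BJ)/def2-SVP in the gas phase, unless something else is named, and a barrier is counted from the separated molecules. The product side lies at a reaction energy of -31.8 kcal/mol in free energy (harmonic, 1 M) between the separate, relaxed molecules of the two sides at ωB97M-V/def2-TZVP//B3LYP-D3(BJ)/def2-SVP in the gas phase. A continuum was also tried: going from the gas phase to the SMD (solvation model based on density) continuum model of acetonitrile at B3LYP-D3(BJ)/def2-SVP, in electronic energy, raises the barrier, counted from the separated molecules, by 2.5 kcal/mol. And for the other medium, going from the gas phase to the SMD (solvation model based on density) continuum model of toluene at B3LYP-D3(BJ)/def2-SVP, in electronic energy, raises the barrier, counted from the separated molecules, by 1.9 kcal/mol. The spread over functionals is worth keeping in mind, starting with a 17.6 kcal/mol barrier in free energy (harmonic, 1 M) above the separated molecules at B3LYP-D3(BJ)/def2-SVP in the gas phase. Another hybrid yields a 20.4 kcal/mol barrier in free energy (harmonic, 1 M) above the separated molecules at PBE0-D3(BJ)/def2-TZVP//B3LYP-D3(BJ)/def2-SVP in the gas phase. The reference value for these notes is a 21.7 kcal/mol barrier in free energy (harmonic, 1 M) above the separated molecules at ωB97M-V/def2-TZVP//B3LYP-D3(BJ)/def2-SVP in the gas phase. Set against it, the blind forecast of 27.0 kcal/mol for the barrier in free energy (harmonic, 1 M) above the separated molecules at ωB97M-V/def2-TZVP//B3LYP-D3(BJ)/def2-SVP in the gas phase lies 5.3 kcal/mol over the calculated value.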